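At the reactant end of the path every bond is still as drawn, and two molecules stand side by side. One is `CS(=O)(=O)[N:6]=[N+:8]=[N-:2]`, an azide: a chain of three nitrogens, N6, N8 and N2, with a methylsulfonyl group on N6. The other is `CC[C:7]#[CH:9]`, a terminal alkyne: a carbon-carbon triple bond between C7 and C9, with an ethyl group on C7 and a hydrogen on C9. The product is `CC[c:7]1[n:2][n:8][n:6](S(C)(=O)=O)[cH:9]1`. The step drawn here, read from left to right, is a 1,3-dipolar cycloaddition of an azide to an alkyne.

Reading the drawing the way any chemist does, two new bonds are needed. N6-C9 forms at one end of the azide chain, and N2-C7 forms at the other. That ties the nitrogen bearing the sulfonyl group to the alkyne carbon bearing the hydrogen, and the bare nitrogen to the carbon bearing the ethyl group. The product is a five-membered ring of three nitrogens and two carbons, carrying the ethyl group on one carbon and the methylsulfonyl group on one nitrogen. In that ring C9-C7 is a ring bond where the alkyne had a triple bond, and N8-N2 is a ring bond as well.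

What I want from the calculation is the route between these two drawings: where the atoms stand along the way, and what the trip costs. Two conventions hold from here on. What follows is electronic energy at B3LYP-D3(BJ)/def2-SVP in the gas phase, with each barrier counted from the complex of the two partners, wherever nothing else is named. By bond order is meant the Wiberg bond order in the IAO basis, by charge the IAO charge.

The atoms to watch are N6, C9, N2 and C7. In the calculation, at 3% of the stretch of the path in which the bonds change, the electronic energy at B3LYP-D3(BJ)/def2-SVP in the gas phase is 14.8 kcal/mol above the complex of the two partners, with N6-C9 at 2.45 Å (bond order 0.07), N2-C7 at 2.51 Å (0.07).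

Where on the path does the transition state lie? The transition state is reached at 29% of the stretch of the path in which the bonds change.

How high is the climb to it? The climb comes out as a barrier of 20.7 kcal/mol at B3LYP-D3(BJ)/def2-SVP in the gas phase, in electronic energy, above the complex of the two partners. Beside it stands a barrier of 23.8 kcal/mol at ωB97M-V/def2-TZVP//B3LYP-D3(BJ)/def2-SVP in the gas phase, in electronic energy, above the complex of the two partners.

Do the two new bonds change together or one after the other? Along the path N2-C7 and N6-C9 change together. The path has a single stage.

Where is each of the two new bonds half changed? N6-C9 is half changed at 54% of the stretch of the path in which the bonds change, and N2-C7 is half changed at 53% of that stretch.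

The bonds to look at once more are N6-C9 and N2-C7. Along the computed path, at 100% of the stretch of the path in which the bonds change, the electronic energy at B3LYP-D3(BJ)/def2-SVP in the gas phase is 43.4 kcal/mol below the complex of the two partners, with N6-C9 at 1.42 Å (bond order 1.16), N2-C7 at 1.40 Å (1.23). The point at 100% of that stretch is not the path's end: its energy stands 17.6 kcal/mol above the minimum at the product end of the path. The calculation gives a reaction energy of -61.0 kcal/mol at B3LYP-D3(BJ)/def2-SVP in the gas phase, in electronic energy, between the minima at the two ends of the path.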